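Which groups sit on the reacting atoms of `C=[C:4]=[O:9].O=[C:5]=[CH:3]Br>>C=[C:4]1[O:9][C:5](=O)[C@@H:3]1Br`? The step drawn here, read from left to right, is a [2+2] cycloaddition of two ketenes to a 4-alkylidene beta-lactone (the diketene type).

The parent ketene is `C=[C:4]=[O:9]`. C4 is the central carbon of its chain, with a double bond to O9 and a double bond to a methylene end. That methylene end carries two hydrogens and has no label, and it takes no part in the bonds that change.

The bromine-bearing ketene is `O=[C:5]=[CH:3]Br`. C5 is its central carbon, with a double bond to an unlabelled oxygen and a double bond to C3. C3 is the end carbon of the chain and bears one hydrogen and one bromine atom, so the bromine stands directly on a reacting atom.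

Which new bonds join the two molecules? Two bonds form: C3-C4 and C5-O9. The end carbon of the bromine-bearing ketene attaches to the central carbon of the parent ketene, and the oxygen of the parent ketene attaches to the central carbon of the bromine-bearing ketene.

What becomes of the double bonds at these atoms? C3-C5 drops to a single bond, and C4-O9 drops to a single bond. The double bond from C4 to the methylene end remains as drawn, as does the double bond from C5 to its unlabelled oxygen.

What is new in the product, `C=[C:4]1[O:9][C:5](=O)[C@@H:3]1Br`? It holds a four-membered ring of C3, C4, O9 and C5, with an exocyclic methylene on C4 and a carbonyl oxygen on C5. C3 is a stereocentre, drawn in one configuration.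

Barriers from the separated molecules, in electronic energy, in the gas phase, on geometries optimised at B3LYP-D3(BJ)/def2-SVP. This step's barrier reads 20.7 kcal/mol at M06-2X/def2-TZVP and 20.0 kcal/mol at ωB97M-V/def2-TZVP, a move by -0.7 kcal/mol. In its class, 266 steps computed alike, the same change comes to -0.9 kcal/mol in the median and to between -1.8 kcal/mol and -0.3 kcal/mol in eight of ten: this step lies inside that span. In eight of ten or more of these steps the class's median, added to the barrier at M06-2X/def2-TZVP, gave the barrier at ωB97M-V/def2-TZVP to within 0.9 kcal/mol: on a next step of the class computed alike allow for that much. Held against this step: the sum, 19.8 kcal/mol, lies 0.2 kcal/mol from the barrier at ωB97M-V/def2-TZVP, 20.0 kcal/mol: inside the allowance.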